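Which bonds have to be made and broken in `C[SiH:3](C)[O:6]/[CH:7]=[CH:5]\[CH:2]=[N:4]\C1CCC1>>C[SiH:3](C)[N:4](C1CCC1)/[CH:2]=[CH:5]\[CH:7]=[O:6]`? N4-Si3 forms and O6-Si3 breaks. Between O6 and N4 lie three carbons, C7, C5 and C2. Along that chain, C2-C5 rises to a double bond and C7-O6 rises to a double bond. N4-C2 drops to a single bond and C5-C7 drops to a single bond. Si3 carries two methyl groups and one hydrogen on both sides, and the four-membered carbon ring stays on N4. As drawn, from left to right, this step is a 1,5-shift of a silyl group from oxygen to nitrogen.

What has to be known about such a step before anyone quotes a number for it? How high does the saddle point stand above the reactant? How far does that height differ from one level to another? And on which side of zero does the reaction energy stand at each level? The saddle point and the minima on both sides were optimised at B3LYP-D3(BJ)/def2-SVP. Every other level named below is a single point on those geometries. Energies are given in electronic energy at B3LYP-D3(BJ)/def2-SVP in the gas phase, unless something else is named, and a barrier is counted from the reactant at its lowest located minimum.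

A sceptic asks for the differences before the barriers themselves. Begin with a change of basis set alone. Going from B3LYP-D3(BJ)/def2-SVP to B3LYP-D3(BJ)/def2-TZVP//B3LYP-D3(BJ)/def2-SVP, in electronic energy in the gas phase, moves the barrier, counted from the reactant at its lowest located minimum, by 0.8 kcal/mol, which counts as about the same. The next level keeps that basis set and changes the method. Going from B3LYP-D3(BJ)/def2-SVP to ωB97M-V/def2-TZVP//B3LYP-D3(BJ)/def2-SVP, in electronic energy in the gas phase, moves the barrier, counted from the reactant at its lowest located minimum, by 0.7 kcal/mol, which counts as about the same. Two further levels share another basis set. Take one of them: going from B3LYP-D3(BJ)/def2-SVP to M06-2X/6-311+G(d,p)//B3LYP-D3(BJ)/def2-SVP, in electronic energy in the gas phase, moves the barrier, counted from the reactant at its lowest located minimum, by 0.1 kcal/mol, which counts as about the same. Then take the other: going from B3LYP-D3(BJ)/def2-SVP to ωB97X-D/6-311+G(d,p)//B3LYP-D3(BJ)/def2-SVP, in electronic energy in the gas phase, moves the barrier, counted from the reactant at its lowest located minimum, by 0.3 kcal/mol, which counts as about the same.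

How high, then, is the saddle point? The calculation gives a barrier of 4.4 kcal/mol in electronic energy above the reactant at its lowest located minimum at B3LYP-D3(BJ)/def2-SVP in the gas phase. With the basis set changed, the step has a barrier of 5.1 kcal/mol in electronic energy above the reactant at its lowest located minimum at B3LYP-D3(BJ)/def2-TZVP//B3LYP-D3(BJ)/def2-SVP in the gas phase. Next comes a barrier of 3.7 kcal/mol in electronic energy above the reactant at its lowest located minimum at ωB97M-V/def2-TZVP//B3LYP-D3(BJ)/def2-SVP in the gas phase. Then comes a barrier of 4.5 kcal/mol in electronic energy above the reactant at its lowest located minimum at M06-2X/6-311+G(d,p)//B3LYP-D3(BJ)/def2-SVP in the gas phase. The last of the four is a barrier of 4.6 kcal/mol in electronic energy above the reactant at its lowest located minimum at ωB97X-D/6-311+G(d,p)//B3LYP-D3(BJ)/def2-SVP in the gas phase.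

Now the two sides of the reaction, the question still open. Where does the silyl group on N4 stand against the silyl group on O6? The calculation finds a -1.3 kcal/mol reaction energy in electronic energy between the separate, relaxed molecules of the two sides at B3LYP-D3(BJ)/def2-SVP in the gas phase. In the same order of levels, the change of basis set brings a 0.0 kcal/mol reaction energy in electronic energy between the separate, relaxed molecules of the two sides at B3LYP-D3(BJ)/def2-TZVP//B3LYP-D3(BJ)/def2-SVP in the gas phase. Next comes a -0.7 kcal/mol reaction energy in electronic energy between the separate, relaxed molecules of the two sides at ωB97M-V/def2-TZVP//B3LYP-D3(BJ)/def2-SVP in the gas phase. Then comes a -1.3 kcal/mol reaction energy in electronic energy between the separate, relaxed molecules of the two sides at M06-2X/6-311+G(d,p)//B3LYP-D3(BJ)/def2-SVP in the gas phase. The last of the four is a -2.2 kcal/mol reaction energy in electronic energy between the separate, relaxed molecules of the two sides at ωB97X-D/6-311+G(d,p)//B3LYP-D3(BJ)/def2-SVP in the gas phase.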